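Question: which bonds change in the step below, and what barrier does the calculation give for it?

In `COC(=O)[C:1](/[CH:5]=[N:3]/C1OCCO1)=[N+:7]=[N-:4]>>COC(=O)[c:1]1[cH:5][n:3](C2OCCO2)[n:4][n:7]1`, the reactant carries a methyl ester group on C1, which is also bonded to C5 and to the diazo unit of N7 and N4, and a dioxolane ring on N3, attached through the carbon between its two oxygens. The step drawn here, read from left to right, is a ring closure of an alpha-diazoimine to a 1,2,3-triazole.

In the reactant `COC(=O)[C:1](/[CH:5]=[N:3]/C1OCCO1)=[N+:7]=[N-:4]`, C5 bears one hydrogen and is joined to N3 by a double bond. N7 stands between C1 and N4, with a formal positive charge on N7 and a formal negative charge on N4, the end atom of the chain. The new bond, N3-N4, forms between the imine nitrogen and this end nitrogen, and no bond is drawn as broken. The product `COC(=O)[c:1]1[cH:5][n:3](C2OCCO2)[n:4][n:7]1` is a five-membered ring of two carbons and three nitrogens, and it carries no formal charge. Written with alternating double bonds, the ring shows three further changes: C5-C1 rises to a double bond, and N3-C5 and C1-N7 each drop to a single bond. N3 is then bonded to C5, N4 and the dioxolane carbon.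

The geometries are those optimised in the gas phase, and a solvent model enters by single-point energies on them; every barrier here is an electronic energy at B3LYP-D3(BJ)/def2-SVP; every barrier is taken from the reactant at its lowest located minimum. This step's barrier stands at 8.3 kcal/mol in a conductor-like polarizable continuum model of acetonitrile and at 7.4 kcal/mol in the SMD (solvation model based on density) continuum model of acetonitrile: the change of model shifts the barrier by -0.9 kcal/mol. In the class as counted, 92 steps, this change of model moves the barrier by -0.6 kcal/mol in the median; -0.7 kcal/mol to -0.4 kcal/mol covers eight of ten steps; this step is one of the counted; it lies below that span. With a further step of the class in view, take 0.6 kcal/mol off the value in the conductor-like model of acetonitrile, and the result estimates that step's barrier in the SMD model of acetonitrile, plus or minus 0.2 kcal/mol, the span's greatest distance from the median; the margin takes up the spread of the shift: how near a continuum model comes to a real solvent is another matter. Taking this step as the case, 8.3 kcal/mol less 0.6 kcal/mol is 7.7 kcal/mol; in the SMD model of acetonitrile the calculation finds 7.4 kcal/mol, so that 0.3 kcal/mol lies between the two, outside the margin; had nothing been taken off, 0.9 kcal/mol would lie between the two.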